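In the reaction `CO/[CH:6]=[CH:5]/[CH:7]=[CH:4]/C.NC(=O)[CH:3]=[CH2:2]>>CO[C@H:6]1[CH:5]=[CH:7][C@@H:4](C)[C@@H:3](C(N)=O)[CH2:2]1`, a methoxy group sits on C6, a methyl group sits on C4 and a carbamoyl group sits on C3, while C2 is a bare methylene end. C5 and C7, the inner carbons of the four-carbon chain, carry only hydrogen. Two bonds form: C4-C3 and C6-C2. C7-C5 rises to a double bond, and C4-C7, C5-C6 and C3-C2 each drop to a single bond. A six-membered carbon ring closes. In the product the carbamoyl-bearing C3 stands next to the methyl-bearing C4, and C2 links C3 to the methoxy-bearing C6. The step drawn here, read from left to right, is a Diels-Alder reaction. The transition state is endo, with the amide carbonyl group s-cis to the C3-C2 double bond, and its reacting atoms form a ring of six atoms.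

From these structures, the forecaster reasoned that the methoxy group on C6 should raise the electron density of the diene. It reasoned that the amide on C3 should act as a moderate acceptor, and that the two partners should be well matched. The forecaster expected that match to keep the barrier down. The forecaster reasoned that trading pi bonds for sigma bonds should make the step strongly downhill. It expected some eclipsing in the product to trim that release slightly.

For the energies that follow, unless something else is named, barriers are counted from the separated molecules and given in electronic energy, in the gas phase, at ωB97M-V/def2-TZVP//B3LYP-D3(BJ)/def2-SVP. How high is the climb? The calculation gives a barrier of 18.6 kcal/mol at ωB97M-V/def2-TZVP//B3LYP-D3(BJ)/def2-SVP in the gas phase, in electronic energy, above the separated molecules. The blind forecast of 17.5 kcal/mol for the barrier in electronic energy above the separated molecules at ωB97M-V/def2-TZVP//B3LYP-D3(BJ)/def2-SVP in the gas phase proved 1.1 kcal/mol too low, which counts as a hit.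

The same saddle point also carries a barrier of 22.9 kcal/mol at ωB97M-V/def2-TZVP//B3LYP-D3(BJ)/def2-SVP in the gas phase, in electronic energy, above the complex of the two partners. How far apart do the two zeros lie? Counted from the complex of the two partners the barrier in electronic energy at B3LYP-D3(BJ)/def2-SVP in the gas phase is 6.5 kcal/mol higher than counted from the separated molecules. Keep basis-set superposition in mind: with a double-zeta basis, partners that sit close use each other's basis functions, so the complex and the saddle point both come out a few kcal/mol too low relative to the separated molecules.

The next question concerns the method, with every structure left as it stands. Level after level on the same structures (the saddle point and the minima on both sides, from B3LYP-D3(BJ)/def2-SVP), the barrier in electronic energy above the separated molecules in the gas phase reads 12.1 kcal/mol at B3LYP-D3(BJ)/def2-SVP, 12.4 kcal/mol at B3LYP-D3(BJ)/6-31G(d), 14.1 kcal/mol at M06-2X/6-31G(d), 20.1 kcal/mol at ωB97X-D/def2-TZVP and 18.6 kcal/mol at ωB97M-V/def2-TZVP. Against the first entry of that series, from B3LYP-D3(BJ)/def2-SVP to B3LYP-D3(BJ)/6-31G(d)//B3LYP-D3(BJ)/def2-SVP the barrier, counted from the separated molecules, moves by 0.3 kcal/mol: the two values count as about the same; both barriers are in electronic energy in the gas phase. A second comparison runs on the same lines: from B3LYP-D3(BJ)/def2-SVP to M06-2X/6-31G(d)//B3LYP-D3(BJ)/def2-SVP the barrier, counted from the separated molecules, rises by 2.0 kcal/mol; both barriers are in electronic energy in the gas phase. A third completes the set: from B3LYP-D3(BJ)/def2-SVP to ωB97X-D/def2-TZVP//B3LYP-D3(BJ)/def2-SVP the barrier, counted from the separated molecules, rises by 8.0 kcal/mol; both barriers are in electronic energy in the gas phase.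

Solvent comes last. The barrier, counted from the separated molecules, rises by 1.4 kcal/mol on the way from the gas phase into a conductor-like polarizable continuum model of acetonitrile, at B3LYP-D3(BJ)/def2-SVP, in electronic energy, and the barrier, counted from the separated molecules, rises by 1.4 kcal/mol on the way from the gas phase into the SMD (solvation model based on density) continuum model of acetonitrile, at B3LYP-D3(BJ)/def2-SVP, in electronic energy. The second solvent receives two treatments as well: the barrier, counted from the separated molecules, moves by 0.8 kcal/mol on the way from the gas phase into a conductor-like polarizable continuum model of toluene, at B3LYP-D3(BJ)/def2-SVP, in electronic energy: the two values count as about the same, and the barrier, counted from the separated molecules, rises by 1.2 kcal/mol on the way from the gas phase into the SMD (solvation model based on density) continuum model of toluene, at B3LYP-D3(BJ)/def2-SVP, in electronic energy.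

The step ends with a -29.6 kcal/mol reaction energy at ωB97M-V/def2-TZVP//B3LYP-D3(BJ)/def2-SVP in the gas phase, in electronic energy, between the minima at the two ends of the path. The calculation also holds a -25.6 kcal/mol reaction energy at B3LYP-D3(BJ)/def2-SVP in the gas phase, in electronic energy, between the minima at the two ends of the path. Beside these stands a -40.2 kcal/mol reaction energy at ωB97M-V/def2-TZVP//B3LYP-D3(BJ)/def2-SVP in the gas phase, in electronic energy, between the separate, relaxed molecules of the two sides. The blind forecast of -34.0 kcal/mol for the reaction energy in electronic energy between the separate, relaxed molecules of the two sides at ωB97M-V/def2-TZVP//B3LYP-D3(BJ)/def2-SVP in the gas phase proved 6.2 kcal/mol too high.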